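I start with the drawing: `CC(C)[N+:1]([B-:4](F)(F)[CH2:7][CH:3]=[CH2:9])=[CH2:5]>>CC(C)[N:1]([B:4](F)F)[CH2:5][CH2:9][CH:3]=[CH2:7]`. On the left, N1 carries a formal plus charge, an isopropyl group, B4 and a double bond to the methylene carbon C5. B4 carries a formal minus charge, two fluorines and the allyl chain through C7. C7 is joined to C3, and C3 holds the double bond to the terminal carbon C9. Now I count what must change. C9-C5 forms. C7-B4 breaks. C3-C7 rises to a double bond. C9-C3 drops to a single bond. N1-C5 drops to a single bond. The atoms C5, N1, B4, C7, C3 and C9 close the circuit, and the calculation has a chair at the saddle point.

As drawn, from left to right, this step is a transfer of the allyl group from boron to the imine carbon within the adduct of an allylborane with an imine, over a ring of six, giving an aminoborane.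

I have three questions. How high is the barrier? Does that number move when I change the kind of energy? Does it move when I change the level?

I fix my footing. What follows is electronic energy at ωB97M-V/def2-TZVP on geometries from B3LYP-D3(BJ)/def2-SVP in the gas phase, with each barrier counted from the reactant at its lowest located minimum, wherever nothing else is named. The calculation gives this step a 10.4 kcal/mol barrier at ωB97M-V/def2-TZVP//B3LYP-D3(BJ)/def2-SVP in the gas phase, in electronic energy, above the reactant at its lowest located minimum.

I go through the kinds of energy in turn. Zero-point energy is my next stop, and there I have a 10.9 kcal/mol barrier at ωB97M-V/def2-TZVP//B3LYP-D3(BJ)/def2-SVP in the gas phase, in electronic energy with zero-point energy, above the reactant at its lowest located minimum. I check the shift too: going from electronic energy to electronic energy with zero-point energy at B3LYP-D3(BJ)/def2-SVP in the gas phase moves the barrier, counted from the reactant at its lowest located minimum, by 0.5 kcal/mol: the two values count as about the same.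

I take one more stop. Here the step has a 10.0 kcal/mol barrier at ωB97M-V/def2-TZVP//B3LYP-D3(BJ)/def2-SVP in the gas phase, in enthalpy, above the reactant at its lowest located minimum. Again I note the shift: going from electronic energy to enthalpy at B3LYP-D3(BJ)/def2-SVP in the gas phase moves the barrier, counted from the reactant at its lowest located minimum, by 0.4 kcal/mol: the two values count as about the same.

I move on again. The step now carries a 12.2 kcal/mol barrier at ωB97M-V/def2-TZVP//B3LYP-D3(BJ)/def2-SVP in the gas phase, in free energy (harmonic, 1 atm), above the reactant at its lowest located minimum. As for the shift, going from electronic energy to free energy (harmonic, 1 atm) at B3LYP-D3(BJ)/def2-SVP in the gas phase raises the barrier, counted from the reactant at its lowest located minimum, by 1.8 kcal/mol.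

I change the treatment of the low modes. That leaves me with an 11.9 kcal/mol barrier at ωB97M-V/def2-TZVP//B3LYP-D3(BJ)/def2-SVP in the gas phase, in free energy (low modes after Grimme, 1 atm), above the reactant at its lowest located minimum. For the shift, going from electronic energy to free energy (low modes after Grimme, 1 atm) at B3LYP-D3(BJ)/def2-SVP in the gas phase raises the barrier, counted from the reactant at its lowest located minimum, by 1.5 kcal/mol.

One setting remains. The standard state is the fixed concentration of each dissolved species to which a free energy is referred. I switch it now and write down a 12.2 kcal/mol barrier at ωB97M-V/def2-TZVP//B3LYP-D3(BJ)/def2-SVP in the gas phase, in free energy (harmonic, 1 M), above the reactant at its lowest located minimum. With the low modes treated as before, I write down an 11.9 kcal/mol barrier at ωB97M-V/def2-TZVP//B3LYP-D3(BJ)/def2-SVP in the gas phase, in free energy (low modes after Grimme, 1 M), above the reactant at its lowest located minimum.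

I hold the geometries fixed and change the level. On the geometries optimised at B3LYP-D3(BJ)/def2-SVP, the saddle point's and those of the minima on both sides, the barrier in electronic energy above the reactant at its lowest located minimum in the gas phase comes to 7.1 kcal/mol at B3LYP-D3(BJ)/def2-SVP, 6.7 kcal/mol at B3LYP-D3(BJ)/6-31G(d), 10.0 kcal/mol at ωB97X-D/def2-TZVP and 10.4 kcal/mol at ωB97M-V/def2-TZVP.

I take the changes against the geometry's own level one at a time. In electronic energy in the gas phase, the change from B3LYP-D3(BJ)/def2-SVP to B3LYP-D3(BJ)/6-31G(d)//B3LYP-D3(BJ)/def2-SVP moves the barrier, counted from the reactant at its lowest located minimum, by 0.4 kcal/mol: the two values count as about the same. In electronic energy in the gas phase, the change from B3LYP-D3(BJ)/def2-SVP to ωB97X-D/def2-TZVP//B3LYP-D3(BJ)/def2-SVP raises the barrier, counted from the reactant at its lowest located minimum, by 2.9 kcal/mol.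

Last, I ask where the step leads. The step has a reaction energy of -22.6 kcal/mol at ωB97M-V/def2-TZVP//B3LYP-D3(BJ)/def2-SVP in the gas phase, in electronic energy, between the minima at the two ends of the path. It also has a reaction energy of -21.9 kcal/mol at B3LYP-D3(BJ)/def2-SVP in the gas phase, in electronic energy, between the minima at the two ends of the path.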